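Look at the drawing with me and read off what sits at the reacting atoms: `c1coc(C2CC[C:6](=[O+:5][O-:4])CC2)c1>>c1coc(C2CC[C:6]3(CC2)[O:4][O:5]3)c1`. The step drawn here, read from left to right, is a closure of a carbonyl oxide to a dioxirane. What do you see at C6? It is a carbon of a six-membered ring, flanked by two methylene groups, and it bears no hydrogen. Its double bond goes to O5, which carries the formal positive charge, and O5 is joined to the terminal O4, which carries the formal negative charge. Where is the furan ring? You find it on the ring carbon straight across from C6, attached through the furan carbon next to the furan oxygen. Which bonds change? C6-O4 forms, a new bond between the carbon and the terminal oxygen, and C6-O5 drops to a single bond. The product has a new three-membered ring, built of one carbon and two oxygens and sharing that carbon with the six-membered ring. C6 now bears O4 and O5 by single bonds, and neither oxygen carries a formal charge. Geometries from B3LYP-D3(BJ)/def2-SVP; on them electronic energies in the gas phase, barriers from the reactant at its lowest located minimum. The barrier of this step: 22.6 kcal/mol at B3LYP/def2-SVP; 21.9 kcal/mol at B3LYP-D3(BJ)/def2-SVP; the move, -0.7 kcal/mol. The 32 steps of its class computed alike show 0.0 kcal/mol in the median for that change, eight of ten between -0.9 kcal/mol and +0.3 kcal/mol: this step lies inside that span. The class's median move is small, 0.0 kcal/mol, so it is the allowance that counts; the B3LYP-D3(BJ)/def2-SVP barrier of a next step computed alike is estimated from its B3LYP/def2-SVP barrier by adding the class's median, and 0.9 kcal/mol is the allowance: the sum lay that near in eight of ten or more of the steps counted. Left as they are, this step's two barriers are 0.7 kcal/mol apart; the sum comes to 22.6 kcal/mol with the median, 0.7 kcal/mol away: within the allowance. This step is not among the 32 steps counted.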